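`Br[c:8]1o[cH:2][cH:5][cH:9]1.N/C(=[O+]\[B-](F)(F)F)[CH:6]=[CH2:1]`

Start with the ring of atoms in which the bonds change, and trace it with your finger: C8, C9, C5, C2, C6, C1, and back to C8. At the saddle point these six reacting atoms make up the ring, and its shape is exo, with the amide carbonyl group s-cis to the C1-C6 double bond and with boron anti.

Who brings which atoms? The bromofuran `Br[c:8]1[cH:9][cH:5][cH:2]o1` brings four of them. C8 carries the bromine, C2 sits on the other side of the ring oxygen, and C9 and C5 lie between them. The other molecule is `[CH2:1]=[CH:6]/C(N)=[O+]/[B-](F)(F)F`, an acrylamide whose carbonyl oxygen holds a trifluoroborane unit. It brings C1, the methylene end, and C6, the carbon next to the amide group.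

What must happen to reach `N/C(=[O+]\[B-](F)(F)F)[C@@H:6]1[CH2:1][C@@:8]2(Br)[CH:9]=[CH:5][C@@H:2]1O2`? Two bonds form: C8-C1 forms, and C2-C6 forms. C1-C6 drops to a single bond. In the furan part C8-C9 drops to a single bond, C5-C2 drops to a single bond, and C9-C5 rises to a double bond. The furan oxygen stays bonded to C8 and C2 and ends as a bridge across the new carbon ring. Here is the whole step with its labels: `Br[c:8]1o[cH:2][cH:5][cH:9]1.N/C(=[O+]\[B-](F)(F)F)[CH:6]=[CH2:1]>>N/C(=[O+]\[B-](F)(F)F)[C@H:6]1[C@H:2]2O[C@:8](Br)([CH:9]=[CH:5]2)[CH2:1]1`.

The saddle point and the minima on both sides of it were optimised at B3LYP-D3(BJ)/def2-SVP in the gas phase. Every other level you will meet today is a single point on those geometries. So here are your questions. How high is the barrier at the geometry's own level? What does each of the other levels give for the same step? And how far does each stand from the first?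

You need a convention before any energy: unless something else is named, an energy here is an electronic energy at B3LYP-D3(BJ)/def2-SVP in the gas phase, and a barrier is counted from the separated molecules.

Now the barrier. For this cycloaddition, the barrier in electronic energy above the separated molecules in the gas phase, always with the saddle point and the minima on both sides as optimised at B3LYP-D3(BJ)/def2-SVP, comes to 9.6 kcal/mol at B3LYP-D3(BJ)/def2-SVP, 18.6 kcal/mol at B3LYP/6-31G(d), 8.7 kcal/mol at B3LYP-D3(BJ)/6-31G(d), 10.5 kcal/mol at M06-2X/6-31G(d) and 14.9 kcal/mol at M06-2X/def2-TZVP.

What about the energy of the reaction itself? At the geometry's own level the calculation gives a reaction energy in electronic energy between the separate, relaxed molecules of the two sides at B3LYP-D3(BJ)/def2-SVP in the gas phase that comes to -15.8 kcal/mol. Next comes a reaction energy in electronic energy between the separate, relaxed molecules of the two sides at B3LYP/6-31G(d)//B3LYP-D3(BJ)/def2-SVP in the gas phase that comes to -9.3 kcal/mol. With the dispersion term added to that level you get a reaction energy in electronic energy between the separate, relaxed molecules of the two sides at B3LYP-D3(BJ)/6-31G(d)//B3LYP-D3(BJ)/def2-SVP in the gas phase that comes to -18.3 kcal/mol. Turn to the other family and you find a reaction energy in electronic energy between the separate, relaxed molecules of the two sides at M06-2X/6-31G(d)//B3LYP-D3(BJ)/def2-SVP in the gas phase that comes to -22.1 kcal/mol. The last entry is a reaction energy in electronic energy between the separate, relaxed molecules of the two sides at M06-2X/def2-TZVP//B3LYP-D3(BJ)/def2-SVP in the gas phase that comes to -15.6 kcal/mol.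

Now set each barrier against that of the geometry's own level, in the same order. To begin, going from B3LYP-D3(BJ)/def2-SVP to B3LYP/6-31G(d)//B3LYP-D3(BJ)/def2-SVP, in electronic energy in the gas phase, raises the barrier, counted from the separated molecules, by 9.0 kcal/mol. Then, going from B3LYP-D3(BJ)/def2-SVP to B3LYP-D3(BJ)/6-31G(d)//B3LYP-D3(BJ)/def2-SVP, in electronic energy in the gas phase, moves the barrier, counted from the separated molecules, by 0.9 kcal/mol, which counts as about the same. Next in line, going from B3LYP-D3(BJ)/def2-SVP to M06-2X/6-31G(d)//B3LYP-D3(BJ)/def2-SVP, in electronic energy in the gas phase, moves the barrier, counted from the separated molecules, by 0.9 kcal/mol, which counts as about the same. And finally, going from B3LYP-D3(BJ)/def2-SVP to M06-2X/def2-TZVP//B3LYP-D3(BJ)/def2-SVP, in electronic energy in the gas phase, raises the barrier, counted from the separated molecules, by 5.3 kcal/mol.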